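`O[CH:5]=[CH2:7].C=[CH:8][NH:2]C`

The ring of atoms in which the bonds change has four members at the saddle point, C8, C5, C7 and N2, and the reaction as drawn is `O[CH:5]=[CH2:7].C=[CH:8][NH:2]C>>C=[CH:8][CH:5](O)[CH2:7][NH:2]C`. The steps of one class all share one pattern of changing bonds between the same elements; in this step a carbon-carbon bond forms, a carbon-nitrogen bond forms, a carbon-nitrogen bond breaks and a carbon-carbon double bond becomes a single bond; the members are steps that start from two molecules, taken from a public data set and computed anew. The sorting looks at the changing bonds and at which of them share an atom, at nothing beyond in the molecules; the members hold up to 10 non-hydrogen atoms.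

One partner is vinyl alcohol, `[CH2:7]=[CH:5]O`. Its C5 carries the hydroxyl group and one hydrogen, and its C7 is a methylene end with two hydrogens. The other partner is a vinyl amine, `C=[CH:8][NH:2]C`. Its nitrogen, N2, carries a methyl group and one hydrogen and is bonded to C8. C8 carries one hydrogen and a double bond to a methylene end of its own. Each partner has a heteroatom on an alkene carbon: oxygen on C5, nitrogen on C8. Neither molecule bears a formal charge. The amine is split at its carbon-nitrogen bond, and its two fragments add across the double bond of the alcohol. N2-C8 breaks. C8-C5 forms, joining the vinyl carbon to the carbon that holds the hydroxyl group. N2-C7 forms at the methylene end of the alcohol. C5-C7 drops to a single bond. In the product, `C=[CH:8][CH:5](O)[CH2:7][NH:2]C`, C5 bears the vinyl group along with its hydroxyl group and one hydrogen, and C7 bears the amine nitrogen with its methyl group and hydrogen.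

Measured from the separated molecules, the two barriers share one level, B3LYP-D3(BJ)/def2-SVP, which also gave geometries and harmonic frequencies; each gas counts as ideal, 1 atm, 298.15 K; in this class two molecules meet at the saddle point. Zero-point energy, thermal enthalpy and entropy all change on the way up; the first two changes, and minus the temperature times the third, make the electronic barrier a free energy of activation. This step's barrier: 60.8 kcal/mol in electronic energy, 74.7 kcal/mol in free energy; the correction is +13.9 kcal/mol. Two molecules become one unit at the saddle point, so free motion turns into vibration: the entropy term alone comes to +14.1 kcal/mol. 210 steps of the class are counted: their median correction is +14.1 kcal/mol, and four of five run from +12.6 kcal/mol to +15.5 kcal/mol; this step's correction lies inside that range. With only the electronic barrier of a further step in hand: add 14.1 kcal/mol, keep 1.5 kcal/mol as margin; at least four of five counted steps lay inside. Here: 60.8 kcal/mol plus 14.1 kcal/mol makes 74.9 kcal/mol, against 74.7 kcal/mol computed: 0.2 kcal/mol apart, inside the margin.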